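Which bonds have to be made and broken in `C[c:10]1[n:7][cH:4][cH:11][n:1][n:3]1.COC(=O)[CH:2]=[CH2:5]>>COC(=O)[C@@H:2]1[C@H:11]2[CH:4]=[N:7][C@:10](C)([N:3]=[N:1]2)[CH2:5]1`? Two form, C10-C5 and C11-C2, and none breaks outright. All the rest is a change of order: each of the six ring bonds, and C5-C2.

Start with the partners. `C[c:10]1[n:7][cH:4][cH:11][n:1][n:3]1` is a triazine, a six-membered ring of C10, N7, C4, C11, N1 and N3, with N1 and N3 as neighbours and N7 alone between C10 and C4. C10 carries the methyl group and stands between N3 and N7; C4 and C11 each carry one hydrogen. `[CH2:5]=[CH:2]C(=O)OC` is methyl acrylate: C2 carries the ester group and one hydrogen, and C5 is the methylene end.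

Now look across the ring. C10 and C11 lie opposite each other, with two atoms between them on either path: N3 and N1 on one, N7 and C4 on the other. The two alkene carbons become a third path of two atoms. C5 ends up on C10, the carbon with the methyl group, and C2 ends up on C11, the ring carbon next to N1.

Now the bookkeeping. C5-C2 drops to a single bond. C10 and C11 end with four single bonds each, and C10-N3, C10-N7, N1-C11 and C4-C11 all drop to single bonds. That leaves N3-N1 and N7-C4, and each rises to a double bond.

The product, `COC(=O)[C@H:2]1[CH2:5][C@:10]2(C)[N:7]=[CH:4][C@H:11]1[N:1]=[N:3]2`, is bicyclic: bridgeheads C10 and C11 are joined by three bridges of two atoms, the azo unit N3 and N1, the imine unit N7 and C4, and the saturated pair C5 and C2. As drawn, C2, C10 and C11 are stereocentres. C10-C5 and C11-C2 form in the same step.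

How high is the saddle point that joins the partners at C10 and C11?

Each number in a solvent rests on single points at the gas-phase geometries, in electronic energy at B3LYP-D3(BJ)/def2-SVP, and is set against the gas phase; the barrier is counted from the complex of the two partners; up to 0.5 kcal/mol counts as about the same. The calculation finds a barrier of 23.0 kcal/mol in the gas phase. C2 keeps its ester group through this step, and C10 keeps its methyl group. The conductor-like model lowers the barrier by 0.8 kcal/mol in acetonitrile and lowers it by 0.4 kcal/mol in toluene: the second counts as about the same as in the gas phase. SMD lowers the barrier by 0.3 kcal/mol in acetonitrile and raises it by 0.6 kcal/mol in toluene: the first counts as about the same as in the gas phase. For toluene SMD leaves the barrier 1.0 kcal/mol above the conductor-like model's, the larger of the two gaps between the models. Charges are IAO charges. The labelled atoms are the six ring atoms C10, N7, C4, C11, N1 and N3 and the two alkene carbons C2 and C5; at them C10-C5 and C11-C2 form, C5-C2 drops to a single bond, N3-N1 and N7-C4 each rise to a double bond, and C10-N3, N1-C11, C10-N7 and C4-C11 each drop to a single bond. At the transition state the labelled atoms bear about as much charge, signs aside, as at the reactant end of the path. Of every 100 steps computed alike whose labelled atoms bear about as much charge, signs aside, at the transition state, acetonitrile in the conductor-like model lowers the barrier in 51, leaves it about the same in 33 and raises it in 16: this step is one of the 51 with the lower barrier; in SMD acetonitrile leaves this step's barrier about the same.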